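`C/[N+:5]([CH2-:4])=[CH:2]/C.CCC[C:3]#[C:1]C`

What does swapping the propyl group on C3 for a 2-furyl group do to this ring closure?

Start with what stays the same in both reactions. The first molecule is `C/[N+:5]([CH2-:4])=[CH:2]/C` each time, with C4 and C2 as its two reacting ends and N5 between them. The second molecule is an alkyne, and in both cases its C1 carries a methyl group. The propyl reaction, as drawn, is `C/[N+:5]([CH2-:4])=[CH:2]/C.CCC[C:3]#[C:1]C>>CCC[C:3]1=[C:1](C)[CH2:4][N:5](C)[C@H:2]1C`. Two bonds form, C2-C3 and C4-C1, and a ring of five atoms closes through N5, C2, C3, C1 and C4. C3-C1, triple in the alkyne, is drawn double in the product, and C2-N5, drawn double in the reactant, is drawn single in the product. All of that holds for both partners.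

The one change is the group on C3: propyl in `CCC[C:3]#[C:1]C`, 2-furyl in `C[C:1]#[C:3]c1ccco1`. C3 is an atom that gains a bond, C2-C3, and the change sits directly on it. How high is the barrier with each group? And what does each transition state look like, atom by atom?

Energies come first, with one convention: unless the sentence names something else, read every energy as electronic energy at ωB97M-V/def2-TZVP on geometries from B3LYP-D3(BJ)/def2-SVP in the gas phase and every barrier as measured from the separated molecules. In the calculation, going from the 2-furyl member to the propyl member raises the barrier in electronic energy above the separated molecules at ωB97M-V/def2-TZVP//B3LYP-D3(BJ)/def2-SVP in the gas phase by 3.3 kcal/mol, from 1.4 kcal/mol to 4.7 kcal/mol. A second pair of barriers comes from the calculation as well: the barrier in electronic energy above the separated molecules at B3LYP-D3(BJ)/def2-SVP in the gas phase for the propyl member, 1.9 kcal/mol, is higher than that for the 2-furyl member, -1.7 kcal/mol.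

Now the transition states, where the charges are IAO charges and the bond orders are of Wiberg's kind, in the IAO basis, at B3LYP-D3(BJ)/def2-SVP. Both sit at one place on the path: the transition state is early in both members. The group stands on C3. The bond to ask about is C2-C3, with C4-C1 as its partner in the new ring. How do these two bonds stand in the propyl member? C4-C1 and C2-C3 are about equally far along at the transition state of the propyl member. And how evenly do the bonds change in each member? The synchronicity at the transition state of the propyl member, 0.98, is larger than that at the transition state of the 2-furyl member, 0.82. Set side by side, the two members are about the same in the mean share of their change in bond order that the two forming bonds have made and the charge on C4, all at the transition state.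

Where does each step end? The reaction energy in electronic energy between the separate, relaxed molecules of the two sides at ωB97M-V/def2-TZVP//B3LYP-D3(BJ)/def2-SVP in the gas phase for the propyl member, -83.2 kcal/mol, is higher than that for the 2-furyl member, -85.1 kcal/mol.

That leaves the two alkyne carbons, C3 with the varied group and C1 with its methyl group. Look at the carbon that holds the group. The charge on C3 at the transition state of the propyl member, -0.11 e, is more positive than that at the transition state of the 2-furyl member, -0.14 e. Then cross to the methyl end of the alkyne, where the charge on C1 at the transition state of the propyl member, -0.10 e, is more negative than that at the transition state of the 2-furyl member, -0.04 e.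

Does the charge on C1 go along with the barrier in this pair?

In this pair the lower barrier in electronic energy above the separated molecules at ωB97M-V/def2-TZVP//B3LYP-D3(BJ)/def2-SVP in the gas phase goes with the less negative charge on C1 at the transition state.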